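In the step `c1n(nc(c1C(Nc1c(scc1)[C@@H](C)C[CH:1](C)C)=O)C(F)(F)F)C.c1cc2c(C([N:6](C2=O)[O:2])=O)cc1>>c1(C(Nc2c(scc2)[C@H](C[C:1](C)C)C)=O)cn(C)nc1C(F)(F)F.c1cccc2c1C([N:6]([OH:2])C2=O)=O`, the bond to be made is H1-O2 and the bond to be broken is C1-H1. Read left to right, the step is a hydrogen atom transfer to the phthalimide N-oxyl radical. What surrounds the reacting atoms? In the substrate, C1 bears H1, two methyl groups and a methylene group. That methylene group joins a stereocentre that carries a methyl group and a thiophene ring. The neighbouring carbon of the thiophene ring bears the nitrogen of an amide group, and the amide carbonyl carbon is joined to a second ring with a trifluoromethyl group. In the phthalimide oxyl, O2 is bonded to N6, and N6 stands between two carbonyl groups. The imide ring has five members and is fused to a benzene ring. In the products, the former H1 is bonded to O2, and C1 carries three carbon neighbours and an unpaired electron.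

How far is H1 from C1 and from O2 at the saddle point? The optimised structure has 1.29 Å for H1-O2 and 1.27 Å for C1-H1 at the saddle point. Which lengths do these values stand beside? The computed structures on the two sides have C1-H1 measuring 1.10 Å at the reactant end of the path and H1-O2 at 0.99 Å at the end of the path. And what of N6-O2, drawn as a single bond on both sides of the arrow? The calculation finds an N6-O2 distance of 1.25 Å at the start of the path, N6-O2 at 1.32 Å at the saddle and N6-O2 at 1.37 Å at the path's end.

How high does the barrier lie, and what energy separates the two sides? For the energies, the scale is gas-phase electronic energy, from the complex of both partners. A neural network potential named OrbMol v2 supplied both energies and geometries. The potential approximates ωB97M-V/def2-TZVPD. Every electronic energy carries a correction from a small network taught on like steps at the potential's target DFT level. The calculation returns an activation barrier of 19.7 kcal/mol. For the whole step it finds an energy change of 10.8 kcal/mol, from the first minimum to the last, where the products remain together as one complex. The start is one located arrangement of the partners, in one conformer, which need not be the lowest. The electronic energies include no zero-point energy, and a hydrogen moves in this step. A hydrogen bond that is not drawn joins a hydrogen on nitrogen that stays on its atom to O2 at the transition state and at the end.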